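In `COC(=O)[C@:8]12[C@@H](CC#N)C[C@H:3]([CH:9]=[CH:4]1)[O:2][C:6]2=O>>COC(=O)[C:8]1=[CH:4][CH:9]=[CH:3]C[C@@H]1CC#N.O=[C:6]=[O:2]`, two bonds have to break, C8-C6 and C3-O2. As drawn, from left to right, this step is a retro-Diels-Alder loss of carbon dioxide from the bicyclic adduct of a 2-pyrone and an alkene. The reactant `COC(=O)[C@@:8]12[CH:4]=[CH:9][C@@H:3](C[C@@H]1CC#N)[O:2][C:6]2=O` is a bicyclic lactone: two bridgehead carbons joined by three bridges of two atoms each. The bridgeheads are C8 and C3. One bridge is the alkene, with C4 bonded to C8 and C9 bonded to C3. The second is the lactone unit: C6, which bears the carbonyl oxygen, is bonded to C8, and O2 is bonded to C3. The third is a saturated pair of unlabelled carbons: a methylene carbon on C3, and on C8 a ring carbon with one hydrogen and a cyanomethyl group. Beyond its three ring bonds, C8 bears a methyl ester group. C3 bears one hydrogen, and C4 and C9 bear one each. With C8-C6 and C3-O2 broken, the right side holds two separate molecules. One is `O=[C:6]=[O:2]`, carbon dioxide, built from C6, O2 and the carbonyl oxygen; O2-C6 rises to a double bond. The other is `COC(=O)[C:8]1=[CH:4][CH:9]=[CH:3]C[C@@H]1CC#N`, a cyclohexadiene: a ring of six carbons with two double bonds. In it C8-C4 rises to a double bond, C9-C3 rises to a double bond, and C4-C9 drops to a single bond. The methyl ester group now stands on a doubly bonded carbon, C8, beside the carbon with the cyanomethyl group, and the methylene carbon is bonded to C3, the far end of the diene. The two levels differ in how the energy is computed, not in the structures: the geometries are those of B3LYP-D3(BJ)/def2-SVP; reaction energies are differences between the separate, relaxed molecules of the two sides; the comparison is of electronic energies in the gas phase. At B3LYP/def2-SVP this step's reaction energy is -18.1 kcal/mol; at B3LYP-D3(BJ)/def2-SVP it is -11.3 kcal/mol: a shift of +6.8 kcal/mol. In this class, with 384 steps counted, the shift has a median of +6.2 kcal/mol, eight of ten from +5.5 kcal/mol to +7.2 kcal/mol; among those counted, this step lies inside that span. Given a further step of the class, the reaction energy at B3LYP-D3(BJ)/def2-SVP is estimated as the one at B3LYP/def2-SVP plus 6.2 kcal/mol; 1.0 kcal/mol is the margin (how far that span reaches from its median); what the margin covers is the shift's spread among the counted steps, not the error of either level. For this step the rule yields -18.1 kcal/mol plus 6.2 kcal/mol, that is -11.9 kcal/mol, against -11.3 kcal/mol at B3LYP-D3(BJ)/def2-SVP, a gap of 0.6 kcal/mol, inside the margin.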